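What could the forecaster see, and what not? It saw the structures, the bonds that change, the level, the medium and what was asked; it saw no number of the calculation. Partner A is `C[C:6]#[N+:7][S-:1]`, which bears S1, C6 and N7, and partner B is `[CH:4]#[C:8]OC`, which bears C4 and C8. On partner A, C6 bears a methyl group and a triple bond to N7, and N7, with a formal plus charge, is joined to S1, with a formal minus charge. On partner B, C8 bears the methoxy group and a triple bond to C4, and C4 bears a hydrogen. The drawn product has a five-membered ring. Two bonds must form: C6-C8 and S1-C4. That much the drawing settles. What of a barrier, two distances and the look of the transition state?

Here there was only expectation. The forecaster reasoned that partner A was a reactive and rather unstable dipole. That reactivity should keep the barrier in check. The forecaster assumed that the methoxy group would make C4 the electron-rich end of the triple bond and C8 the electron-poor end. It reasoned that C6 was the electrophilic carbon and S1 the nucleophilic end. Joining C6 to C8 should therefore be the mismatched pairing, and the barrier should sit somewhat above the lowest one open to this pair. The forecaster inferred a figure for the barrier above the complex from these two considerations. For the geometry, the forecaster argued that a carbon-sulfur bond was longer than a carbon-carbon bond and that sulfur could bond from farther out. The forecaster expected C6-C8 to be the shorter distance at the transition state and S1-C4 the greater one. The forecaster expected a strongly exothermic step toward the ring, and that should place the transition state early.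

Does the path pass a real saddle point? The calculation locates a saddle point with a single imaginary frequency of 391i cm-1, and the path runs in one stage. How close are the atoms there? The optimised structure has a C6-C8 distance of 2.26 Å at the transition state. The forecast of 2.20 Å for C6-C8 came out 0.06 Å too short, which counts as a hit. Across the sulfur contact the saddle point shows an S1-C4 distance of 2.84 Å. The forecast of 2.60 Å for S1-C4 came out 0.24 Å too short. For scale, the path ends with a C6-C8 distance of 1.44 Å at the product end of the path and an S1-C4 distance of 1.73 Å.

What does it cost to reach that geometry? The level is ωB97M-V/def2-TZVP//B3LYP-D3(BJ)/def2-SVP in the gas phase and the energies are given in electronic energy, unless something else is named; a barrier is counted from the complex of the two partners. On distortion and interaction, the 12.1 kcal/mol of electronic energy to distort partner A, the 8.2 kcal/mol of electronic energy to distort partner B and the electronic interaction energy of -13.6 kcal/mol between them add up to the barrier of 6.7 kcal/mol in electronic energy above the separated molecules at B3LYP-D3(BJ)/def2-SVP in the gas phase. The barrier in question starts from the complex, and there the calculation gives a 16.4 kcal/mol barrier in electronic energy above the complex of the two partners at ωB97M-V/def2-TZVP//B3LYP-D3(BJ)/def2-SVP in the gas phase. The blind forecast of 14.0 kcal/mol for the barrier in electronic energy above the complex of the two partners at ωB97M-V/def2-TZVP//B3LYP-D3(BJ)/def2-SVP in the gas phase came out 2.4 kcal/mol too low. For the step between its two minima, the calculation finds a reaction energy of -87.4 kcal/mol in electronic energy between the minima at the two ends of the path at ωB97M-V/def2-TZVP//B3LYP-D3(BJ)/def2-SVP in the gas phase.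

Which orbital pair faces the narrower gap? The gap from the HOMO of partner B to the LUMO of partner A at B3LYP-D3(BJ)/def2-SVP, 6.4 eV, is smaller than the gap from the HOMO of partner A to the LUMO of partner B at B3LYP-D3(BJ)/def2-SVP, 7.1 eV. A definition comes in here: by bond order is meant the Wiberg bond order in the IAO basis, by charge the IAO charge, at B3LYP-D3(BJ)/def2-SVP. Does charge travel between the partners on the way up? Partner A has given up 0.06 e of charge at the transition state, and partner B has taken up 0.06 e of charge at the transition state. Sulfur carries a charge of -0.15 e on S1 at the reactant end of the path and then a charge of 0.00 e on S1 at the transition state.

How far have the bonds come? The saddle point has C6-C8 with a bond order of 0.23 and S1-C4 with a bond order of 0.22. C6-C8 has covered 19% of the way to its product bond order, and S1-C4 has covered 18% of the way to its product bond order. The two multiple bonds stand at C6-N7 with a bond order of 2.22 and C8-C4 with a bond order of 2.51. On average the two forming bonds stand at 19% of their change in bond order. On the look of the transition state, the blind forecast that the transition state would be early holds: this is an early transition state.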